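`C[N:5]1[CH2:7][C@@H:1](C(F)(F)F)[C:4]1=O>>C[N:5]=[C:4]=O.FC(F)(F)[CH:1]=[CH2:7]`

`C[C@H:1]1[CH2:7][N:5](C)[C:4]1=O>>C[CH:1]=[CH2:7].C[N:5]=[C:4]=O`

Read from left to right, both reactions drawn here are of one class: each is a [2+2] cycloreversion of a beta-lactam to an alkene and an isocyanate.

Handedness aside, the single change between the two structures is the group on C1: the trifluoromethyl member carries a trifluoromethyl group at that carbon, the methyl member a methyl group. The two reactants are drawn with opposite configurations at C1, which does not affect the barriers; in every other respect they are drawn alike. Each reactant is a beta-lactam, a four-membered ring. The ring runs through N5, C7, C1 and C4. C4 is the carbonyl carbon, bonded to N5 and to C1. N5 carries a methyl group of its own, present in both members. C7 is a methylene carbon linking N5 to C1. C1 bears one hydrogen besides the varied group. Two bonds break in each reaction: C1-C4 and C7-N5. C1-C7 rises to a double bond, and N5-C4 rises to a double bond. The varied group sits directly on a reacting atom: C1 is one end of the breaking bond C1-C4 and one end of the new alkene double bond. One product is methyl isocyanate, the same in both members, built around N5 and C4. The other is the alkene of C1 and C7: it keeps the trifluoromethyl group on C1 in the trifluoromethyl member and is propene in the methyl member.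

The zero of both barriers is the reactant at its lowest located minimum; at 1.0 kcal/mol or less a gap counts as too close to call; one set of geometries, from B3LYP-D3(BJ)/def2-SVP, serves both levels; the numbers compared are electronic energies in the gas phase. The trifluoromethyl member comes to a barrier of 60.8 kcal/mol at M06-2X/def2-TZVP, the methyl member to one of 59.2 kcal/mol: the methyl member has the lower barrier, by 1.6 kcal/mol. At ωB97M-V/def2-TZVP the calculation gives 60.6 kcal/mol for the trifluoromethyl member and 59.3 kcal/mol for the methyl member; the methyl member's is the lower by 1.3 kcal/mol. From M06-2X/def2-TZVP to ωB97M-V/def2-TZVP the trifluoromethyl member's barrier moves by -0.2 kcal/mol and the methyl member's by +0.1 kcal/mol: the gap (the methyl member's barrier less the trifluoromethyl member's) goes from -1.6 kcal/mol to -1.3 kcal/mol and so moves by 0.3 kcal/mol. Among 41 counted pairs that 32 reactions of the class form, barriers move by 0.2 kcal/mol in the median, gaps by 0.1 kcal/mol, each taken without its sign; in eight of ten pairs the gap moves by 0.3 kcal/mol at most; of the 11 pairs with a called gap at M06-2X/def2-TZVP the order is the same at ωB97M-V/def2-TZVP for 8, the other way round for none and too close to call for 3; the class's count takes in this pair too. Where a further pair of the class comes in, the gap at M06-2X/def2-TZVP stands for the gap at ωB97M-V/def2-TZVP, give or take 0.3 kcal/mol in eight cases of ten; a barrier by itself moves by 0.2 kcal/mol in the median, at least twice as far as a gap (0.1 kcal/mol); these numbers are on the change of level alone, not on how true either level is. For this pair the gap's move is 0.3 kcal/mol: within the 0.3 kcal/mol that covers eight cases of ten; the methyl member has the lower barrier at M06-2X/def2-TZVP and at ωB97M-V/def2-TZVP alike: the order holds.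

How often such an estimate holds was counted on some computed cases of the class; for further cases it may hold less often.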